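Which bonds change in `C=[C:8]=[C:4](C)[C:9](C)(O)[C:6](C)=O>>C=[C:8]([C:6](C)=O)/[C:4](C)=[C:9](/C)O`, and how does the barrier of this step stand from one kind of calculation to another?

C6-C8 has to be made and C9-C6 has to be broken. A class means here the same pattern of bonds that form, break or change their order, between the same elements; its members are steps of two public data sets, computed anew.

Now the molecules as drawn. The reactant is an allene that is also a ketone, with a tertiary alcohol carbon next to the carbonyl. Its allene unit runs from a methylene end through C8 to C4: the methylene carbon is double-bonded to C8, and C8 is double-bonded to C4. C8 bears no substituent beyond these two double bonds. C4 carries a methyl group and has a single bond to C9. C9 has four neighbours, all joined by single bonds: C4, C6, a methyl group and a hydroxyl group. C6 is the carbonyl carbon, with its oxygen, a methyl group and C9 as its three neighbours. C6, its oxygen and its methyl group make up an acetyl group, and this group changes its point of attachment.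

In the step, C9-C6 breaks and C6-C8 forms, which takes the acetyl group from C9 across to C8. C9-C4 rises to a double bond, and C4-C8 drops to a single bond. At the saddle point the reacting atoms C6, C8, C4 and C9 form a ring of four atoms. No hydrogen changes its place in this step: the hydroxyl group remains on C9 and the carbonyl remains at C6.

The product, `C=[C:8]([C:6](C)=O)/[C:4](C)=[C:9](/C)O`, is a diene with a new enol: C8 now bears the acetyl group and its methylene end, and the new double bond joins C4, with its methyl group, to C9, with its methyl and hydroxyl groups.

Both barriers are electronic energies in the gas phase, counted from the minimum at the reactant end of the path, on geometries from B3LYP-D3(BJ)/def2-SVP. From M06-2X/def2-TZVP to ωB97M-V/def2-TZVP this step's barrier goes from 63.0 kcal/mol to 62.4 kcal/mol: by -0.6 kcal/mol. Over 808 steps of the class, computed alike, that change has a median of +0.4 kcal/mol; its middle eight tenths run from -1.1 kcal/mol to +2.2 kcal/mol: this step lies inside that span. A small median move, +0.4 kcal/mol: what counts on a next step of this class computed alike is the allowance, 1.8 kcal/mol around the barrier at M06-2X/def2-TZVP with the median added: it held in eight of ten or more of these steps. This step's own sum, 63.4 kcal/mol, misses its barrier at ωB97M-V/def2-TZVP by 1.0 kcal/mol: within the allowance; without the median added the miss is 0.6 kcal/mol; this step is one of the 808 steps counted.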